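The step `CC(C)[C:5](=O)[O:4][N-:8][C:6](=O)[CH3:9]>>O=[C:6]=[N:8][CH3:9].CC(C)[C:5](=O)[O-:4]` asks for one new bond and the loss of two: C9-N8 forms, while C9-C6 and N8-O4 break. The step drawn here, read from left to right, is a Lossen rearrangement of an O-acyl hydroxamate anion to an isocyanate and a carboxylate ion.

The drawn reactant, `CC(C)[C:5](=O)[O:4][N-:8][C:6](=O)[CH3:9]`, can be read atom by atom. C9 is the carbon of a methyl group and stands on the carbonyl carbon C6. C6 is joined to N8, the atom with the formal negative charge. N8 is joined to O4, and O4 is joined to the carbonyl carbon C5, which carries an isopropyl group. On the product side, C9 stands on N8 in `[CH3:9][N:8]=[C:6]=O`, and C6-N8 rises to a double bond. O4 stays on C5 in `CC(C)[C:5](=O)[O-:4]`, the species that now holds the negative charge. The methyl group thus changes its partner from C6 to N8. The three bonds C9-N8, C9-C6 and N8-O4 also share atoms: C9 stands in two of them, and N8 stands in two of them.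

For the path itself, the level is B3LYP-D3(BJ)/ma-def2-SVP (with p functions on hydrogen) in a conductor-like polarizable continuum model of water and the energies are given in electronic energy, unless something else is named; a barrier is counted from the minimum at the reactant end of the path; the geometries were optimised in that medium too. Charges are IAO charges and bond orders are Wiberg bond orders in the IAO basis.

How high is the top of the path? The calculation finds a barrier in electronic energy above the minimum at the reactant end of the path at B3LYP-D3(BJ)/ma-def2-SVP (with p functions on hydrogen) in a conductor-like polarizable continuum model of water that comes to 29.5 kcal/mol for the climb from the anion. Beside it stands a barrier in electronic energy above the minimum at the reactant end of the path at ωB97M-V/def2-TZVP//B3LYP-D3(BJ)/ma-def2-SVP (with p functions on hydrogen) in a conductor-like polarizable continuum model of water that comes to 31.4 kcal/mol.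

Where does the transition state lie? The transition state comes at 46% of the stretch of the path in which the bonds change. How far have the bond changes come at that point? Judged by how far the bond changes have come at the transition state, 51% on average (under 40% early, over 60% late), the transition state is central; the per cent of the stretch says where it lies on the way, which is another measure.

Do the three bonds change together, or one after the other? Along the path N8-O4 changes before C9-N8, and along the path N8-O4 changes before C9-C6. And does N8-O4 stand further along at the transition state than the two bonds at C9? N8-O4 is further along than C9-N8 at the transition state, and N8-O4 is further along than C9-C6 at the transition state.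

The atoms to look at on the path are N8, which holds O4 and receives C9, and C6, which holds C9. For these bonds, the calculation has it that at 50% of the stretch of the path in which the bonds change the electronic energy at B3LYP-D3(BJ)/ma-def2-SVP (with p functions on hydrogen) in a conductor-like polarizable continuum model of water is 29.2 kcal/mol above the minimum at the reactant end of the path, with C9-N8 at 1.98 Å (bond order 0.40), C9-C6 at 1.76 Å (0.51), N8-O4 at 2.25 Å (0.16). Next, for C9-N8, C9-C6 and N8-O4, at 98% of that stretch the energy is -9.0 kcal/mol, with C9-N8 at 1.51 Å (bond order 0.90), C9-C6 at 2.11 Å (0.06), N8-O4 at 2.70 Å (0.01).

The point at 98% of that stretch is not the path's end: its energy stands 22.5 kcal/mol above the minimum at the product end of the path. The step as a whole has a reaction energy in electronic energy between the minima at the two ends of the path at B3LYP-D3(BJ)/ma-def2-SVP (with p functions on hydrogen) in a conductor-like polarizable continuum model of water that comes to -31.5 kcal/mol.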